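Two bonds form in `COC(=O)[CH:2]=[N+:1]=[N-:8].C/[CH:9]=[CH:3]/C=O>>COC(=O)[C@@H:2]1[N:1]=[N:8][C@@H:3](C=O)[C@@H:9]1C`, C2-C9 and N8-C3. As drawn, a diazo compound bearing a methyl ester group meets an alkene that carries a methyl group at one end and an aldehyde group at the other, and the product is a ring of five atoms with a nitrogen-nitrogen double bond. In the calculation, where the path begins, the two partners lie side by side in one complex.

In the order reactant end of the path, transition state, product end, the bonds that change have these Wiberg orders (IAO basis, at B3LYP-D3(BJ)/def2-SVP): C2-C9 0.00, 0.45, 0.96; N8-C3 0.00, 0.26, 0.97; C2-N1 1.35, 1.18, 0.97; C9-C3 1.80, 1.41, 0.98; N1-N8 2.44, 2.34, 1.97.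

C2-C9 joins the diazo carbon, which bears the ester group, to the alkene carbon that bears the methyl group; N8-C3 joins the terminal nitrogen to the alkene carbon next to the aldehyde group. For these two bonds the computed orders show that at the transition state C2-C9, which forms, has gone through 46% of its change in bond order, the most among the bonds that form or break, and N8-C3, which forms, through 27%, the least.

Atom by atom, the IAO charge, at B3LYP-D3(BJ)/def2-SVP, in e at the reactant end of the path, the transition state, the product end: C2 -0.28, -0.16, -0.09; N1 0.26, 0.14, -0.10; N8 -0.06, -0.03, -0.10; C9 -0.03, -0.07, -0.11; C3 -0.23, -0.24, -0.09.

N1 is the central nitrogen of the diazo group, drawn with a formal positive charge between C2 and N8, and on the way to the transition state N1 has become more negative by 0.12 e: the largest such shift among the labelled atoms. C2 is its carbon neighbour, placed between N1 and the carbonyl carbon of the ester group, and on the way to the transition state C2 has become more positive by 0.12 e: the largest such shift among the labelled atoms. The larger part of the shift in charge on the labelled atoms takes place after the transition state. The Wiberg orders of an atom's own changing bonds, summed at the reactant end of the path, then at the transition state, then at the product end: N1 (C2-N1 and N1-N8): 3.79, 3.52, 2.94, with a value at the transition state that is neither its lowest nor its highest by as much as 0.10; C2 (C2-C9 and C2-N1): 1.35, 1.63, 1.93, with a value at the transition state that is neither its lowest nor its highest by as much as 0.10.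

For the closure of the ring through C2-C9 and N8-C3 the calculation gives a 15.7 kcal/mol barrier in electronic energy above the separated molecules at ωB97M-V/def2-TZVP//B3LYP-D3(BJ)/def2-SVP in the gas phase.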